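Here is your reaction for today: `O=C[C:3]([CH:6]=[CH2:2])=[CH2:1].CC(=O)OC[CH:4]=[O:7]>>CC(=O)OC[C@@H:4]1[CH2:1][C:3](C=O)=[CH:6][CH2:2][O:7]1`. The forecaster's first thought was that the electronic match would be poor. As drawn, from left to right, this step is a hetero-Diels-Alder reaction of a diene with a heterodienophile. Partner A is `[CH2:2]=[CH:6][C:3](=[CH2:1])C=O`, which bears C1, C2, C3 and C6, and partner B is `CC(=O)OC[CH:4]=[O:7]`, which bears C4 and O7. Two bonds form, C1-C4 and C2-O7, and the product has a six-membered ring that holds O7.

What did the forecaster make of the groups? It reasoned that the formyl group on C3 would pull electron density out of the diene and leave C1 electrophilic. It thought that the aldehyde carbon C4 would be electrophilic as well, and it expected the acetoxymethyl substituent to add to that. Neither partner should be a good donor toward the other, so the orbital interaction should be weak. The forecaster concluded that this weak interaction would make the barrier hard to cross, and it expected the entropy lost in bringing two molecules together to add to the cost.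

And the new bonds? The forecaster reasoned that the substituents would set up no strong polarisation, and it expected only mild asynchrony. It thought that C1-C4 should be somewhat more advanced, and it expected C2-O7 to trail slightly. It pictured both bonds as still stretched relative to their final lengths, and it expected a central transition state.

Now open the calculation. It locates a saddle point with a single imaginary frequency of 547i cm-1, and the path has a single stage. Look at the carbon-carbon bond: the optimised structure has a C1-C4 distance of 2.06 Å at the transition state, against a C1-C4 distance of 1.53 Å at the product end of the path. The blind forecast of 2.10 Å for C1-C4 at the transition state turned out 0.04 Å too long, which counts as a hit. What about the carbon-oxygen bond? Here you find a C2-O7 distance of 2.05 Å, against a C2-O7 distance of 1.41 Å at the product end of the path. The blind forecast of 2.15 Å for C2-O7 at the transition state turned out 0.10 Å too long, which counts as a hit.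

Bond orders come next. The bond orders are of Wiberg's kind, in the IAO basis and the charges are IAO charges, at B3LYP-D3(BJ)/def2-SVP. How far have the new bonds come? The saddle point carries a C1-C4 bond order of 0.45 at the transition state and a C2-O7 bond order of 0.35. Along the chain of partner A you read a C1-C3 bond order of 1.37, a C3-C6 bond order of 1.35 and a C6-C2 bond order of 1.49, and the aldehyde of partner B has a C4-O7 bond order of 1.45. C1-C4 stands at 45% of its change in bond order, and C2-O7 stands at 36% of its change in bond order. The two forming bonds have made 40% of their change in bond order on average. The structure also has a synchronicity of 0.88 at the transition state. The blind forecast that the transition state would be central holds: this is a central transition state.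

What has moved between the partners at this point? Partner A has given up 0.16 e of charge at the transition state, and partner B has taken up 0.16 e of charge at the transition state.

Now for the energies. Unless something else is named, an energy here is a free energy (harmonic, 1 M) at ωB97M-V/def2-TZVP on geometries from B3LYP-D3(BJ)/def2-SVP in the gas phase and a barrier is counted from the separated molecules. What does it cost to bring the partners into this shape? The electronic distortion energy of partner B at B3LYP-D3(BJ)/def2-SVP in the gas phase, 15.1 kcal/mol, is smaller than that of partner A, 24.8 kcal/mol. The 24.8 kcal/mol of electronic energy to distort partner A, the 15.1 kcal/mol of electronic energy to distort partner B and the electronic interaction energy of -24.9 kcal/mol between them add up to the barrier of 15.0 kcal/mol in electronic energy above the separated molecules at B3LYP-D3(BJ)/def2-SVP in the gas phase. Where does the path end? It ends with a reaction energy that comes to -15.3 kcal/mol between the separate, relaxed molecules of the two sides, in free energy (harmonic, 1 M) at ωB97M-V/def2-TZVP//B3LYP-D3(BJ)/def2-SVP in the gas phase. And how high is the climb in free energy? Keeping the structures of the saddle point and of the minima on both sides as B3LYP-D3(BJ)/def2-SVP gave them, the barrier in free energy (harmonic, 1 M) above the separated molecules in the gas phase is 28.8 kcal/mol at B3LYP-D3(BJ)/def2-SVP, 28.0 kcal/mol at B3LYP-D3(BJ)/6-31G(d), 27.2 kcal/mol at PBE0-D3(BJ)/def2-SVP, 30.4 kcal/mol at PBE0-D3(BJ)/def2-TZVP and 35.5 kcal/mol at ωB97M-V/def2-TZVP. The blind forecast of 33.0 kcal/mol for the barrier in free energy (harmonic, 1 M) above the separated molecules at ωB97M-V/def2-TZVP//B3LYP-D3(BJ)/def2-SVP in the gas phase turned out 2.5 kcal/mol too low.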